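`C[N-:9][N+:7]#[C:4]C(F)(F)F.C[C:6](C)=[CH2:8]>>C[N:9]1[N:7]=[C:4](C(F)(F)F)[CH2:8][C:6]1(C)C`

`C[N-:9][N+:7]#[C:4]C(F)(F)F.C[C:6](CO)=[CH2:8]>>C[N:9]1[N:7]=[C:4](C(F)(F)F)[CH2:8][C@:6]1(C)CO`

One class holds both reactions shown: taken from left to right as drawn, either one is a 1,3-dipolar cycloaddition of a nitrile imine to an alkene.

In the methyl member and the hydroxymethyl member alike, one left-hand molecule is the nitrile imine `C[N-:9][N+:7]#[C:4]C(F)(F)F`: N9 carries a methyl group and a formal negative charge, N7 a formal positive charge, and C4, joined to N7 by a triple bond, carries a trifluoromethyl group. The other left-hand molecule is an alkene with a C8 methylene end double-bonded to C6: `C[C:6](C)=[CH2:8]` in the methyl member, `C[C:6](CO)=[CH2:8]` in the hydroxymethyl member. Each right-hand side is one molecule, `C[N:9]1[N:7]=[C:4](C(F)(F)F)[CH2:8][C:6]1(C)C` for the methyl member and `C[N:9]1[N:7]=[C:4](C(F)(F)F)[CH2:8][C@:6]1(C)CO` for the hydroxymethyl member, with a five-membered ring of N9, N7, C4, C8 and C6. Two bonds form in each reaction, C4-C8 and N9-C6, and the right-hand side carries no formal charges. C4-N7 drops to a double bond and C8-C6 drops to a single bond. The one group changed stands on C6: a methyl group in the methyl member, a hydroxymethyl group in the hydroxymethyl member. On the left-hand side it sits on an alkene carbon, on the right-hand side on the ring carbon bonded to N9, so on both sides it sits on an atom whose bonds change. The hydroxyl oxygen of the hydroxymethyl member stands one carbon away from C6.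

Either member's reaction energy is a difference between the separate, relaxed molecules of the two sides: right-hand side less left-hand side; structures are not part of the comparison: reactants and products are those optimised at B3LYP-D3(BJ)/def2-SVP for both levels; a difference of 1.0 kcal/mol or less is too close to call; above that, the lower reaction energy is the more negative or less positive one; the four reaction energies are electronic energies, computed for the gas phase. The reaction energies at B3LYP/def2-SVP are -61.8 kcal/mol (the methyl member) and -61.9 kcal/mol (the hydroxymethyl member), 0.1 kcal/mol from each other: no lower member is named. At B3LYP-D3(BJ)/def2-SVP the methyl member shows a reaction energy of -70.1 kcal/mol, the hydroxymethyl member one of -71.2 kcal/mol, so that the hydroxymethyl member lies 1.1 kcal/mol lower. The hydroxymethyl member's reaction energy less the methyl member's equals the energy of an exchange on paper, in which the hydroxymethyl member's reaction runs forwards and the methyl member's backwards. Between B3LYP/def2-SVP and B3LYP-D3(BJ)/def2-SVP the shifts in reaction energy are -8.3 kcal/mol for the methyl member, -9.3 kcal/mol for the hydroxymethyl member; the difference reads -0.1 kcal/mol at B3LYP/def2-SVP and -1.1 kcal/mol at B3LYP-D3(BJ)/def2-SVP and so changes by 1.0 kcal/mol. The count for this class covers 149 pairs built from 178 reactions: a reaction energy shifts by 7.2 kcal/mol in the median, a difference by 0.6 kcal/mol (sizes only); eight in ten differences change by 1.2 kcal/mol at most; 101 pairs can be ranked at B3LYP/def2-SVP, and at B3LYP-D3(BJ)/def2-SVP the ranking is unchanged in 89, reversed in 2 and lost, as too close, in 10; this pair was itself counted. On a further pair from this class, carry the difference at B3LYP/def2-SVP over unchanged; eight times out of ten the difference at B3LYP-D3(BJ)/def2-SVP lies within 1.2 kcal/mol of that; the lower member stays the lower in 89 of 101 pairs that can be ranked; the 0.6 kcal/mol of a difference compares with 7.2 kcal/mol for a reaction energy on its own: at least double; what is measured is the change of level, not the error of either level. In this pair the difference changes by 1.0 kcal/mol, within the rule's 1.2 kcal/mol; no ranking can be given at B3LYP/def2-SVP; at B3LYP-D3(BJ)/def2-SVP the hydroxymethyl member is the lower.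

How often such an estimate holds was counted on some computed cases of the class; for further cases it may hold less often.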